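`C[N-:6][N+:7]#[C:9]C(F)(F)F.O=C(C(F)(F)F)[CH:8]=[CH2:3]`

Two bonds have to be made: C9-C8 forms and N6-C3 forms. No bond is drawn as broken. The partners are `C[N-:6][N+:7]#[C:9]C(F)(F)F` and `O=C(C(F)(F)F)[CH:8]=[CH2:3]`, and the product is `C[N:6]1[N:7]=[C:9](C(F)(F)F)[C@H:8](C(=O)C(F)(F)F)[CH2:3]1`.

What do the drawn structures say about the atoms involved? In the three-atom partner, N6 carries a methyl group and a formal negative charge, N7 carries a formal positive charge, and C9 carries a trifluoromethyl group. In the alkene partner, C3 is the methylene end, and C8 bears the trifluoroacetyl group. N6 joins C3 and C9 joins C8, so a ring closes. The product ring holds five atoms: N6, N7, C9, C8 and C3.

What happens to the bonds that are already there? C9-N7, drawn triple in the reactant, drops to a double bond. C8-C3, drawn double in the alkene, drops to a single bond.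

Several things are open. How high is the barrier? Where on the path does the transition state lie? How long are the two new bonds on the way up to it, and how long once the energy has passed the top? Does the path hold one stage or several?

Two conventions are needed for what comes next. For the bonds, bond orders are Wiberg bond orders in the IAO basis. For the energies, what follows is electronic energy at B3LYP-D3(BJ)/def2-SVP in the gas phase wherever nothing else is named, with each barrier counted from the complex of the two partners.

The place to look on the reactant side is the pair of gaps between the partners, from C9 to C8 and from N6 to C3. In the calculation, 24% into the stretch of the path in which the bonds change, the electronic energy at B3LYP-D3(BJ)/def2-SVP in the gas phase stands at 4.1 kcal/mol above the complex of the two partners; C9-C8 is 2.55 Å long (bond order 0.12), N6-C3 is 2.40 Å long (0.17).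

Where is the top? According to the computed path, the transition state comes at 34% of the stretch of the path in which the bonds change. As a verdict on its position, judged by how far the bond changes have come, the transition state is early.

How high is it? The saddle point stands for a 4.7 kcal/mol barrier in electronic energy above the complex of the two partners at B3LYP-D3(BJ)/def2-SVP in the gas phase. A single-point energy on the same geometry yields a 7.5 kcal/mol barrier in electronic energy above the complex of the two partners at ωB97M-V/def2-TZVP//B3LYP-D3(BJ)/def2-SVP in the gas phase.

When does each new bond reach its midpoint? For the carbon-carbon bond, C9-C8 is half changed at 59% of the stretch of the path in which the bonds change. For the nitrogen-carbon bond, N6-C3 is half changed at 54% of that stretch.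

Is there a resting place between the partners and the ring? On this the calculation is plain: the path has a single stage.

What remains is the product side, where the same two distances and their bond orders are the things to read, along with the energy relative to the complex. There, 73% into the stretch of the path in which the bonds change, the electronic energy at B3LYP-D3(BJ)/def2-SVP in the gas phase stands at 15.0 kcal/mol below the complex of the two partners; C9-C8 is 1.99 Å long (bond order 0.67), N6-C3 is 1.80 Å long (0.76).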